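`Clc1ccccc1/[CH:1]=[S+:8]/[O-:4].FC(F)(F)[C:7]#[CH:6]>>FC(F)(F)[C:7]1=[CH:6][O:4][S:8][C@@H:1]1c1ccccc1Cl`

`CC(C)/[CH:1]=[S+:8]/[O-:4].FC(F)(F)[C:7]#[CH:6]>>CC(C)[C@H:1]1[S:8][O:4][CH:6]=[C:7]1C(F)(F)F`

Taken from left to right as drawn, the one reaction is a 1,3-dipolar cycloaddition of a sulfine (a thiocarbonyl oxide) to an alkyne and so is the other.

One swap separates the two drawings: the group on C1 is a 2-chlorophenyl ring in the 2-chlorophenyl member and an isopropyl group in the isopropyl member. On the left-hand side of each reaction stand two molecules. One is the sulfine, with C1 double-bonded to S8 and O4 attached to S8; S8 carries a formal plus charge and O4 a formal minus charge. The other is the alkyne, with a trifluoromethyl group on C7 and a hydrogen on C6. On the right-hand side of each stands one neutral molecule, with a ring of five atoms: C1, S8, O4, C6 and C7. Two new bonds appear on that side, in both members: C1-C7 forms and O4-C6 forms. C1-S8, double on the left, drops to a single bond. C7-C6, triple on the left, is a double bond on the right. The formal charges on S8 and O4 are gone. The varied group sits directly on C1, an atom whose bonds change, on both sides of the arrow: on the left on the carbon end of the sulfine, on the right on the ring carbon between S8 and C7. In the 2-chlorophenyl member the chlorine stands three bonds from C1.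

The reaction energies compared are electronic ones, for the gas phase; either member's reaction energy is a difference between the separate, relaxed molecules of the two sides: right-hand side less left-hand side; the same structures, those optimised at B3LYP-D3(BJ)/def2-SVP, are used at both levels; reaction energies are ranked with their signs, the more negative being the lower, and not ranked at 1.0 kcal/mol or less apart.

The 2-chlorophenyl member's reaction energy at B3LYP-D3(BJ)/def2-SVP amounts to -70.8 kcal/mol, the isopropyl member's to -75.5 kcal/mol; the difference comes to 4.7 kcal/mol, and the lower value belongs to the isopropyl member.

The 2-chlorophenyl member has a reaction energy of -60.3 kcal/mol at ωB97M-V/def2-TZVP, the isopropyl member one of -61.2 kcal/mol; the two differ by 0.9 kcal/mol: too close to call.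

The difference, the isopropyl member's reaction energy less the 2-chlorophenyl member's, is what a formal exchange would cost or give: the isopropyl member's reaction forwards together with the 2-chlorophenyl member's backwards.

As the level changes, the 2-chlorophenyl member's reaction energy shifts by +10.5 kcal/mol, the isopropyl member's by +14.3 kcal/mol; the difference reads -4.7 kcal/mol at B3LYP-D3(BJ)/def2-SVP and -0.9 kcal/mol at ωB97M-V/def2-TZVP and so changes by 3.8 kcal/mol.

Within the class (566 counted pairs from 461 reactions), signs aside, the median is 11.6 kcal/mol for a reaction energy's shift and 0.6 kcal/mol for a difference's change, and 1.8 kcal/mol bounds the change in eight pairs out of ten; 435 pairs can be ranked at B3LYP-D3(BJ)/def2-SVP, and at ωB97M-V/def2-TZVP the ranking is unchanged in 374, reversed in none and lost, as too close, in 61; this pair is part of that count.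

If a further pair from the class is to be judged, the difference at B3LYP-D3(BJ)/def2-SVP is kept as the estimate at ωB97M-V/def2-TZVP, with 1.8 kcal/mol either way covering eight cases out of ten; the ranking is kept in 374 of 435 ranked pairs; the 0.6 kcal/mol of a difference compares with 11.6 kcal/mol for a reaction energy on its own: at least double; whether either level is right in itself, these counts do not say.

In this pair the difference changes by 3.8 kcal/mol, outside the rule's 1.8 kcal/mol; the isopropyl member lies lower at B3LYP-D3(BJ)/def2-SVP, while at ωB97M-V/def2-TZVP no lower member can be named.

How often such an estimate holds was counted on some computed cases of the class; for further cases it may hold less often.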